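`CO[C:4](=O)[C@@:3]1(C)[CH:1]=[CH:2][CH:5]=[C:8]1OC(C)C>>CO[C:4](=O)[C@@H:1]1[C:3](C)=[C:8](OC(C)C)[CH:5]=[CH:2]1`

`CC[C:8]1=[CH:5][CH:2]=[CH:1][C@:3]1(C)[C:4](=O)OC>>CC[C:8]1=[C:3](C)[C@@H:1]([C:4](=O)OC)[CH:2]=[CH:5]1`

Taken from left to right as drawn, the one reaction is a [1,5]-sigmatropic shift of an acyl group around a cyclopentadiene ring and so is the other.

One group is changed between the two reactions: C8 carries an isopropoxy group in the isopropoxy member and an ethyl group in the ethyl member. On the left-hand side of each stands a cyclopentadiene ring in which C3 is the ring carbon with four single bonds: it carries a methyl group and the ester group, whose carbonyl carbon is C4. The ring double bonds there are C1-C2 and C5-C8. On the right-hand side stands the isomeric ring, with C1 as the ring carbon with four single bonds, carrying the ester group and a hydrogen. In both members the right-hand side has the new bond C4-C1, and C4-C3 is gone. C3-C8 rises to a double bond, and so does C2-C5. C1-C2 drops to a single bond, and so does C5-C8. The changed group sits on C8 on both sides. C8 is itself an end of C3-C8 and of C5-C8, and it stands next to C3, which holds C4 on the left-hand side. On the right-hand side, C8 stands two bonds from C1, which holds C4 there.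

The four reaction energies are electronic energies, computed for the gas phase; reaction energies are ranked with their signs, the more negative being the lower, and not ranked at 1.0 kcal/mol or less apart; right-hand side less left-hand side, taken between the reactant and the product, each at its lowest located minimum: that is either member's reaction energy; structures are not part of the comparison: reactants and products are those optimised at B3LYP-D3(BJ)/def2-SVP for both levels.

The reaction energies at B3LYP-D3(BJ)/def2-SVP are -0.2 kcal/mol (the isopropoxy member) and -1.7 kcal/mol (the ethyl member); the difference comes to 1.5 kcal/mol, and the lower value belongs to the ethyl member.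

The isopropoxy member's reaction energy at B3LYP-D3(BJ)/def2-TZVP amounts to -1.1 kcal/mol, the ethyl member's to -2.2 kcal/mol, so that the ethyl member lies 1.1 kcal/mol lower.

Subtracting the isopropoxy member's reaction energy from the ethyl member's gives the energy of a formal exchange: the ethyl member's reaction forwards, the isopropoxy member's backwards.

The shifts from B3LYP-D3(BJ)/def2-SVP to B3LYP-D3(BJ)/def2-TZVP are -0.9 kcal/mol (the isopropoxy member) and -0.5 kcal/mol (the ethyl member); the difference reads -1.5 kcal/mol at B3LYP-D3(BJ)/def2-SVP and -1.1 kcal/mol at B3LYP-D3(BJ)/def2-TZVP and so changes by 0.4 kcal/mol.

From 129 reactions of this class 155 pairs were formed and counted: a pair's difference changes by a median of 0.2 kcal/mol, against 0.5 kcal/mol for a reaction energy alone, both as sizes; in eight pairs out of ten the change is 0.5 kcal/mol or less; a lower member is named at B3LYP-D3(BJ)/def2-SVP in 78 pairs; at B3LYP-D3(BJ)/def2-TZVP that member stays lower in 73, gives way in none, and the call is too close in 5; that count includes this pair.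

For a pair of the class that was not counted, take the difference at B3LYP-D3(BJ)/def2-TZVP to be its value at B3LYP-D3(BJ)/def2-SVP: within 0.5 kcal/mol of that value eight times out of ten; the lower member stays the lower in 73 of 78 pairs that can be ranked; single reaction energies are shifted at least twice as much, 0.5 kcal/mol against 0.2 kcal/mol in the median; the accuracy of either level is not what these counts test.

Carried over unchanged, this pair's difference would be off by 0.4 kcal/mol, within the 0.5 kcal/mol allowed; at B3LYP-D3(BJ)/def2-SVP as at B3LYP-D3(BJ)/def2-TZVP, the lower reaction energy belongs to the ethyl member.

How often such an estimate holds was counted on some computed cases of the class; for further cases it may hold less often.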